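`C[CH2:8][C@H:7](C=O)[N+:1](C)(C)[O-:2]`

The forecaster's first thought on seeing the structures: the negatively charged oxygen O2 would reach back and pull H8 from the neighbouring carbon C8. We write the step on the board as `C[CH2:8][C@H:7](C=O)[N+:1](C)(C)[O-:2]>>C/[CH:8]=[CH:7]/C=O.C[N:1](C)[OH:2]`. Reading it as drawn, H8-O2 forms, H8-C8 and C7-N1 break, and C8-C7 rises to a double bond.

The forecaster pictured one concerted transfer with nothing external needed. It reasoned that H8 would move onto O2 while C7-N1 stretched and broke. C7 carries the aldehyde group and C8 carries a methyl group. The forecaster reasoned that the growing C8-C7 double bond would come into conjugation with the carbonyl. That stabilisation should place the barrier below the one of a plain dialkyl amine oxide. The disubstituted trans alkene should help mildly too. The forecaster judged O2 to be a strong internal base. It expected H8 to stand roughly midway between C8 and O2 at the saddle point. The forecaster inferred a value for the barrier and one distance each for H8-C8 and C7-N1. It concluded that the transition state should be central and neither clearly early nor clearly late.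

Now we walk along the path with the calculation in hand. We start with the two bonds that must break, and the calculation gives H8-C8 at 1.10 Å at the reactant end of the path and C7-N1 at 1.59 Å. The saddle point that joins the two ends has a single imaginary frequency of 707i cm-1. Its geometry comes next, one bond at a time. Looking at the carbon that gives up the hydrogen, we find H8-C8 at 1.28 Å at the transition state. The forecast of 1.32 Å for H8-C8 came out 0.04 Å too long, which counts as a hit. The oxygen side stands at H8-O2 at 1.33 Å, with H8-O2 at 0.97 Å at the product end of the path as its end point. The carbon-nitrogen bond comes next, with C7-N1 at 2.24 Å at the transition state. The forecast of 2.05 Å for C7-N1 came out 0.19 Å too short.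

We switch now from distances to bonding: by bond order is meant the Wiberg bond order in the IAO basis, by charge the IAO charge, at B3LYP-D3(BJ)/def2-SVP. The two bonds to H8 show an H8-O2 bond order of 0.36 at the transition state and an H8-C8 bond order of 0.52. The two heavy-atom bonds show a C7-N1 bond order of 0.30 and a C8-C7 bond order of 1.29. Scaled between the two ends of the path, H8-O2 has made 43% of its change in bond order, and H8-C8 has made 45% of its change in bond order. At the transition state, H8-C8 and H8-O2 are about equally far along. C7-N1 has made 64% of its change in bond order at the transition state, and at the transition state, C7-N1 is further along than H8-C8. On average the three forming and breaking bonds stand at 51% of their change in bond order at the transition state. As to the look of the transition state, the blind forecast that the transition state would be central holds: the transition state is central.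

And the motion in the imaginary mode? H8-O2 makes up 59% of the stretching of the three forming and breaking bonds in the imaginary mode, H8-C8 makes up 41% of the stretching of the three forming and breaking bonds in the imaginary mode, and C7-N1 makes up 1% of the stretching of the three forming and breaking bonds in the imaginary mode.

For the charges we go atom by atom. On oxygen we see O2 with a charge of -0.67 e at the reactant end of the path and O2 with a charge of -0.43 e at the transition state. On nitrogen we see N1 with a charge of 0.29 e at the reactant end of the path and N1 with a charge of 0.13 e at the transition state.

The height of the climb is the last question on the board. Barriers are counted from the minimum at the reactant end of the path; unless something else is named they are given in electronic energy with zero-point energy, in the gas phase, at ωB97M-V/def2-TZVP//B3LYP-D3(BJ)/def2-SVP. Over the whole step we have a reaction energy in electronic energy with zero-point energy between the minima at the two ends of the path at ωB97M-V/def2-TZVP//B3LYP-D3(BJ)/def2-SVP in the gas phase that comes to -11.2 kcal/mol. And with a medium around the molecule? Going from the gas phase to the SMD (solvation model based on density) continuum model of acetonitrile at B3LYP-D3(BJ)/def2-SVP, in electronic energy, raises the barrier, counted from the reactant at its lowest located minimum, by 4.3 kcal/mol. Going from the gas phase to the SMD (solvation model based on density) continuum model of toluene at B3LYP-D3(BJ)/def2-SVP, in electronic energy, raises the barrier, counted from the reactant at its lowest located minimum, by 1.7 kcal/mol. Last comes the comparison across methods. Keeping the structures of the saddle point and of the minima on both sides as B3LYP-D3(BJ)/def2-SVP gave them, the barrier in electronic energy with zero-point energy above the minimum at the reactant end of the path in the gas phase is 5.1 kcal/mol at B3LYP-D3(BJ)/def2-SVP, 8.7 kcal/mol at B3LYP-D3(BJ)/6-31G(d), 17.4 kcal/mol at M06-2X/6-31G(d), 17.3 kcal/mol at M06-2X/def2-TZVP and 16.7 kcal/mol at ωB97M-V/def2-TZVP. The blind forecast of 24.0 kcal/mol for the barrier in electronic energy with zero-point energy above the minimum at the reactant end of the path at ωB97M-V/def2-TZVP//B3LYP-D3(BJ)/def2-SVP in the gas phase came out 7.3 kcal/mol too high.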